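`[O:2]=[CH2:6].N#[C:1][O:7]C(N)=O`

The forecaster reasoned that this step should be an insertion of one molecule into the bond between C1 and O7. Partner A is `[CH2:6]=[O:2]`, which bears O2 and C6, and partner B is `N#[C:1][O:7]C(N)=O`, which bears C1 and O7. Read the two structures with me and you can list the changes yourself. C6-O7 forms, O2-C1 forms and O7-C1 breaks. C6-O2 drops to a single bond, and C1 keeps its triple bond to nitrogen. The reacting atoms C1, O2, C6 and O7 make a ring of four atoms at the transition state.

How would those changes run? The forecaster reasoned that O7 should add to C6 through its lone pairs. It expected O2 to add to C1, and it judged C1 strongly electrophilic. O7-C1 was expected to be released in the same act. What about the height of the step? The forecaster argued that a four-centre process should suffer from poor orbital overlap. It thought that the polar match of the two attacks should lower the barrier against a nonpolar case. And the geometry? The forecaster expected O2-C1 to be only partly formed at the saddle point because attack on a cyano carbon should occur at long range. It expected O7-C1 to be clearly broken and not yet dissociated. The forecaster concluded that both partial bonds should stand near the middle of their change, and that the transition state should be central.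

Now open the calculation, and take the geometry before any energy. How long is the new bond on C1? The path takes this bond to O2-C1 at 1.29 Å at the product end of the path, and it passes through O2-C1 at 1.63 Å at the transition state. The forecast of 1.90 Å for O2-C1 was 0.27 Å too long. And the bond that breaks? The computed path has O7-C1 at 1.29 Å at the reactant end of the path and then O7-C1 at 1.45 Å at the transition state. The forecast of 1.80 Å for O7-C1 was 0.35 Å too long. What of the contact between C6 and O7? You find C6-O7 at 1.77 Å, and the path ends with C6-O7 at 1.38 Å at the product end of the path. O2-C1 at the transition state, 1.63 Å, is shorter than C6-O7, 1.77 Å.

Lengths are one measure, and the electrons offer another. The charges are IAO charges and the bond orders are of Wiberg's kind, in the IAO basis, at B3LYP-D3(BJ)/def2-SVP. The saddle point shows C6-O7 with a bond order of 0.50 at the transition state, O2-C1 with a bond order of 0.56 and O7-C1 with a bond order of 0.82. How far has each bond come? C6-O7 stands at 50% of its change in bond order, and O2-C1 stands at 48% of its change in bond order. O7-C1 stands at 30% of its change in bond order. C6-O7 and O2-C1 are about equally far along at the transition state. On average the three forming and breaking bonds stand at 43% of their change in bond order at the transition state, and the blind forecast that the transition state would be central holds: this is a central transition state.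

What does the path look like around that point? Along the path the bonds change in one stage, and along the path C6-O7 and O2-C1 change together. The saddle point carries a single imaginary frequency of 594i cm-1. C6-O7 makes up 44% of the stretching of the three forming and breaking bonds in the imaginary mode, and O2-C1 makes up 42% of the stretching of the three forming and breaking bonds in the imaginary mode. O7-C1 makes up 14% of the stretching of the three forming and breaking bonds in the imaginary mode.

That leaves the energy, so let us fix its terms. Unless something else is named, an energy here is an electronic energy at ωB97M-V/def2-TZVP on geometries from B3LYP-D3(BJ)/def2-SVP in the gas phase, and a barrier is counted from the separated molecules. What does it cost to bend each partner into its shape at the saddle point? The electronic distortion energy of partner B at B3LYP-D3(BJ)/def2-SVP in the gas phase, 32.1 kcal/mol, is larger than that of partner A, 11.2 kcal/mol. The 11.2 kcal/mol of electronic energy to distort partner A, the 32.1 kcal/mol of electronic energy to distort partner B and the electronic interaction energy of 1.9 kcal/mol between them add up to the barrier of 45.2 kcal/mol in electronic energy above the separated molecules at B3LYP-D3(BJ)/def2-SVP in the gas phase. Now you can ask the question we began with, how high the step stands. For the climb from the two separate molecules, the calculation gives a barrier in electronic energy above the separated molecules at ωB97M-V/def2-TZVP//B3LYP-D3(BJ)/def2-SVP in the gas phase that comes to 47.8 kcal/mol. The blind forecast of 34.0 kcal/mol for the barrier in electronic energy above the separated molecules at ωB97M-V/def2-TZVP//B3LYP-D3(BJ)/def2-SVP in the gas phase was 13.8 kcal/mol too low.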